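I make rings of this sort, so I start with what I can draw. At the reactant end of the path both molecules are intact. One is `C[CH:6]=[N+:3]=[N-:7]`: C6 carries a methyl group and a hydrogen and is joined to N3, which bears the positive charge, and N7 sits at the end of the chain with the negative charge. The other is `C[C:4](C1CC1)=[S:1]`: C4 carries a methyl group and a cyclopropyl group and is double-bonded to S1. The step as drawn is `C[CH:6]=[N+:3]=[N-:7].C[C:4](C1CC1)=[S:1]>>C[C@H:6]1[N:3]=[N:7][C@:4](C)(C2CC2)[S:1]1`.

As drawn, from left to right, this step is a 1,3-dipolar cycloaddition of a diazo compound to a thiocarbonyl group.

Reading the two sides against each other, two bonds form, C6-S1 and N7-C4. C6-N3 drops to a single bond, and S1-C4 drops to a single bond. C6 keeps its methyl group and its hydrogen, and C4 keeps its methyl and cyclopropyl groups. The product as drawn holds a ring of five atoms. Nothing leaves: every atom of both molecules ends up in that product.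

Two matters stay open for me: where the transition state lies, and how the two new bonds share out the change. First, a word on terms: barriers are counted from the complex of the two partners; unless something else is named they are given in electronic energy, in the gas phase, at B3LYP-D3(BJ)/def2-SVP. By bond order is meant the Wiberg bond order in the IAO basis.

Where on the way does the transition state lie? The transition state comes at 42% of the stretch of the path in which the bonds change. The pairs to watch are C6 with S1 and N7 with C4: 42% into the stretch of the path in which the bonds change, the electronic energy at B3LYP-D3(BJ)/def2-SVP in the gas phase stands at 7.2 kcal/mol above the complex of the two partners; C6-S1 is 2.49 Å long (bond order 0.31), N7-C4 is 2.22 Å long (0.31).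

For the climb to that point the calculation gives a barrier in electronic energy above the complex of the two partners at B3LYP-D3(BJ)/def2-SVP in the gas phase that comes to 7.2 kcal/mol. Right beside it stands a barrier in electronic energy above the complex of the two partners at ωB97M-V/def2-TZVP//B3LYP-D3(BJ)/def2-SVP in the gas phase that comes to 8.5 kcal/mol. Judged by how far the bond changes have come at the transition state, 31% on average (under 40% early, over 60% late), the transition state is early; the per cent of the stretch says where it lies on the way, which is another measure.

Which of the two new bonds has come further at the transition state? At the transition state, C6-S1 and N7-C4 are about equally far along.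

Do C6-S1 and N7-C4 change together or one after the other? Along the path C6-S1 and N7-C4 change together. In detail, C6-S1 is half changed at 55% of the stretch of the path in which the bonds change, and N7-C4 is half changed at 57% of that stretch. The path has a single stage.

Then come C6 with S1 and N7 with C4 once more: 97% into the stretch of the path in which the bonds change, the electronic energy at B3LYP-D3(BJ)/def2-SVP in the gas phase stands at 18.4 kcal/mol below the complex of the two partners; C6-S1 is 1.97 Å long (bond order 0.90), N7-C4 is 1.58 Å long (0.90).

The point at 97% of that stretch is not the path's end: its energy stands 4.7 kcal/mol above the minimum at the product end of the path. The calculation finds a reaction energy of -23.1 kcal/mol in electronic energy between the minima at the two ends of the path at B3LYP-D3(BJ)/def2-SVP in the gas phase. For steps of this kind the more reliable ωB97M-V/def2-TZVP puts the reaction energy about 8 kcal/mol lower than B3LYP-D3(BJ)/def2-SVP does, which would make it about -31 kcal/mol for this step.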